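Here is today's step on the board: `N#CCC[N:7](CCC[CH2:5][Br:1])[C@@]1(c2ccccc2)c2ccccc2C(=O)N1Cc1ccccc1>>N#CCC[N+:7]1([C@@]2(c3ccccc3)c3ccccc3C(=O)N2Cc2ccccc2)CCC[CH2:5]1.[Br-:1]`. The forecaster's first thought was that a neutral molecule would become a separated pair of charges. The step is a ring closure in which an amine displaces bromide from its own chain.

Read the drawing with me. N7 carries a four-carbon chain, and C5 at the far end of that chain bears Br1. N7 also bears a cyanoethyl arm and a ring carbon that holds a phenyl group. The bond N7-C5 forms and C5-Br1 breaks. Count the atoms of the new ring in the product: there are five. In the product N7 bears a positive charge, and Br1 stands apart as bromide.

What did the forecaster make of the nitrogen? The forecaster judged N7 to be a poor nucleophile. It reasoned that the cyanoethyl arm and the neighbouring amide nitrogen would lower its donor power. And the departing bromide? The forecaster reasoned that only the new ammonium centre and nearby hydrogens could stabilise it. What would count on the other side? The forecaster argued that bromide would be a good leaving group. It thought that the five-membered closure would help. It reasoned that the cyano and carbonyl dipoles might help stabilise the bromide too. The forecaster concluded that one figure for the free-energy barrier would balance all these points.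

What of the two changing bonds? It expected C5-Br1 in the transition structure to be stretched well beyond its normal length. It expected N7-C5 there to be substantially formed and longer than in the product. It expected the substituents on N7 to keep that new bond from turning short early.

Now to the calculation. Both geometries and energies rest on a neural network potential named OrbMol v2. Energies are gas-phase free energy (low modes treated after Grimme, at 298 K and 1 atm), measured from the starting minimum, where nothing else is named.

How high is the climb? The calculation finds a barrier of 38.1 kcal/mol. The blind guess of 25.0 kcal/mol for the barrier lay 13.1 kcal/mol too low. The barrier is that of a single initial conformer.

What of the products? Their side of this step carries a reaction energy that comes to 25.9 kcal/mol between the minima at either end, the products lying together as an ion pair.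

Next, the bonds. The bond orders are Wiberg values, from GFN2-xTB. How far have they changed? Here you find N7-C5 with a bond order of 0.37 at the saddle point alongside C5-Br1 with a bond order of 0.50.

Now the lengths. For the breaking bond you read a C5-Br1 distance of 1.95 Å at the reactant end of the path and a C5-Br1 distance of 2.57 Å at the transition state. The guess of 2.60 Å for C5-Br1 was 0.03 Å too long.

And N7-C5? In the optimised structures you see an N7-C5 distance of 1.54 Å at the path's product end and an N7-C5 distance of 1.99 Å at the saddle point. The guess of 2.08 Å for N7-C5 turned out 0.09 Å too long. The potential imitates ωB97M-V in def2-TZVPD. The reaction energy is uphill only because nothing solvates the ions in the gas phase: in a polar solvent such a ring closure runs downhill, to the ammonium salt.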